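`COC(=O)[C:4]1=[C:10](c2c(F)c(F)c(F)c(F)c2F)[N:5](C)[C:7](=[O:8])[C:3]1=[O:2]>>COC(=O)[C:4](/[C:10](c1c(F)c(F)c(F)c(F)c1F)=[N:5]/C)=[C:3]=[O:2].[C-:7]#[O+:8]`

`COC(=O)[C:4]1=[C:10](C(F)(F)F)[N:5](C)[C:7](=[O:8])[C:3]1=O>>COC(=O)[C:4](/[C:10](C(F)(F)F)=[N:5]/C)=[C:3]=O.[C-:7]#[O+:8]`

Each of the two reactions drawn here, read from left to right, is a loss of carbon monoxide from a pyrrole-2,3-dione to an imidoylketene.

The single change between the two structures is the group on C10: a pentafluorophenyl ring in the pentafluorophenyl member, a trifluoromethyl group in the trifluoromethyl member. Everything else in the two drawings is the same. Each reactant is built on a five-membered ring of one nitrogen and four carbons. Around that ring, N5 carries a methyl group and is bonded to C7 and C10. C7 is a carbonyl carbon bearing O8, and it is bonded to C3, a second carbonyl carbon. C3 is bonded to C4, which carries the methyl ester group and stands in a double bond to C10.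

In both members, N5-C7 and C7-C3 break, and no new bond between separate atoms forms. C7 departs with O8, and the ring opens. In the remaining chain, N5-C10 rises to a double bond, C4-C10 drops to a single bond, and C3-C4 rises to a double bond; in the departing fragment, C7-O8 rises to a triple bond.

The varied group stands on C10, which keeps its three neighbours: N5, C4 and the group itself. N5, the atom that parts from C7, is directly bonded to C10, and C7 and C3 each lie two bonds from it.

The products are carbon monoxide, formed from C7 and O8, and an open-chain imidoylketene that retains the group on C10, the methyl group on N5 and the ester group on C4.

Each structure is the one optimised in the gas phase, and the solvent model is laid on it by a single point; all barriers here are electronic energies from one level, B3LYP-D3(BJ)/def2-SVP; which barrier is the lower is said only for gaps over 1.0 kcal/mol; the two barriers have one kind of zero: the reactant at its lowest located minimum.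

The barriers in the gas phase are 43.8 kcal/mol for the pentafluorophenyl member and 43.3 kcal/mol for the trifluoromethyl member: the two lie 0.5 kcal/mol apart, too close to call.

In a conductor-like polarizable continuum model of acetonitrile one finds a barrier of 49.3 kcal/mol for the pentafluorophenyl member and of 47.0 kcal/mol for the trifluoromethyl member: the two lie 2.3 kcal/mol apart, and the trifluoromethyl member has the lower barrier.

With the change of medium the pentafluorophenyl member's barrier moves by +5.5 kcal/mol and the trifluoromethyl member's by +3.7 kcal/mol; the trifluoromethyl member's barrier less the pentafluorophenyl member's makes a gap of -0.5 kcal/mol before the change and of -2.3 kcal/mol after, a move of 1.8 kcal/mol.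

Among 202 counted pairs that 139 reactions of the class form, a gap moves by 0.7 kcal/mol in the median where a barrier moves by 5.0 kcal/mol (sizes alone), and by 1.6 kcal/mol or less in eight pairs of ten; among the 139 pairs with a called gap in the gas phase the order is the same in the conductor-like model of acetonitrile for 125, the other way round for none and too close to call for 14; the count holds this pair too.

Where a further pair of the class comes in, what the gap is in the gas phase serves as the estimate in the conductor-like model of acetonitrile, and 1.6 kcal/mol is what eight of ten keep within; against a gap's 0.7 kcal/mol, a barrier's own median move is 5.0 kcal/mol: twice as much or more; these numbers leave aside how near the continuum model comes to the truth.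

With 1.8 kcal/mol, the move of this pair's gap lies beyond the 1.6 kcal/mol that eight of ten keep; in the gas phase the two are too close to call; in the conductor-like model of acetonitrile the trifluoromethyl member has the lower barrier.

How often such an estimate holds was counted on some computed cases of the class; for further cases it may hold less often.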